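Here is the step on the board, colleagues: `[n:7]1[n:11][c:9](-c2ccc(cc2)C(=O)Nc2[n+]([O-])cnc3n(C[C@H](CO)O)cnc23)[n:8][n:3][c:5]1C.[CH:6]1=[CH:4]CC1>>[C@H:4]12[C@:9]3([N:8]=[N:3][C@:5](C)([N:7]=[N:11]3)[C@H:6]1CC2)c1ccc(C(Nc2[n+](cnc3n(cnc32)C[C@@H](O)CO)[O-])=O)cc1`.

The forecaster reasoned straight away that the electron-poor ring of the substrate would serve as the diene through C5 and C9; it reasoned that the C4-C6 double bond of the cyclobutene would serve as the dienophile. The forecaster reasoned that both new bonds would form in one event, so it expected two partly formed bonds of similar length at the transition state. The forecaster judged the cyclobutene a reasonable but unspectacular partner, and it judged the tetrazine moderately activated by its methyl and aryl substituents, mistakenly in the case of the methyl, a weak donor that deactivates the ring. The forecaster argued that giving up the conjugated character of the ring would cost energy, and it reasoned that attraction between the partners in the gas phase would offset part of the distortion. From these points the forecaster inferred one figure for the barrier, counted as electronic energy from separated molecules.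

The forecaster reasoned that a strongly exothermic step should have a fairly early transition state. The forecaster expected a small asymmetry, since it reasoned that the symmetric alkene would leave only the tetrazine substituents to differ. The forecaster reasoned that the methyl group would make C5 slightly less electrophilic, and it reasoned that the aryl group on C9 could accept and delocalize charge. The forecaster thought that lost conjugation of the aryl group at C9 would partly counteract this, but it expected the electronic effect to prevail narrowly. The forecaster concluded that C9-C4 should be slightly shorter than C5-C6 in the transition structure.

Now let us turn to the calculation. This is a cycloaddition of an alkene to a tetrazine, as far as the bicycle that still holds nitrogen. The origin of both energies and geometries is a neural network potential named OrbMol v2. The potential imitates ωB97M-V/def2-TZVPD. A small network taught on like steps at the potential's target DFT level corrected both geometries and energies. The zero is the separate molecules, in gas-phase electronic energy.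

What is the barrier? The computation returns a 9.1 kcal/mol barrier. The blind guess of 13.0 kcal/mol for the barrier came out 3.9 kcal/mol too high. For the reaction as a whole we write down a -29.5 kcal/mol reaction energy, between the isolated, relaxed molecules of both sides. The barrier belongs to one initial conformer.

Next we look at the bonds. In the product, C9-C4 and C5-C6 have formed, C4-C6 has dropped to a single bond, N3-N8 and N11-N7 are drawn as double bonds, and C5 and C9 each carry four single bonds. GFN2-xTB provided the Wiberg bond orders and the charges. For the two new bonds we read a C9-C4 bond order of 0.28 at the saddle point and a C5-C6 bond order of 0.32. The cyclobutene contributes a C4-C6 bond order of 1.52. Around C9 in the ring we find an N8-C9 bond order of 1.24 and a C9-N11 bond order of 1.22. Around C5 we find a C5-N3 bond order of 1.23 and a C5-N7 bond order of 1.22. The two nitrogen-nitrogen bonds show an N3-N8 bond order of 1.54 and an N11-N7 bond order of 1.55.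

That leaves the lengths. For scale we set down C9-C4 measuring 1.55 Å at the product end and C5-C6 measuring 1.54 Å at the path's product end. The optimised saddle point has C9-C4 of length 2.18 Å. The guess of 2.21 Å for C9-C4 lay 0.03 Å too long. C9-C4 at the saddle, 2.18 Å, is longer than C5-C6, 2.11 Å. The guess that C9-C4 would be the shorter of the two did not hold. The blind guess of 2.25 Å for C5-C6 at the transition state ended up 0.14 Å too long.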